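`O=c1o[cH:8][cH:3][cH:7][c:5]1C(F)(F)F.c1ccc([C:1]#[CH:2])nc1>>O=C1O[C@@H:8]2[CH:3]=[CH:7][C@@:5]1(C(F)(F)F)[C:1](c1ccccn1)=[CH:2]2`

`O=c1o[cH:8][cH:3][cH:7][c:5]1C(F)(F)F.FC(F)(F)[C:1]#[CH:2]>>O=C1O[C@@H:8]2[CH:3]=[CH:7][C@@:5]1(C(F)(F)F)[C:1](C(F)(F)F)=[CH:2]2`

Taken from left to right as drawn, each of the two reactions is a Diels-Alder reaction of a 2-pyrone with an alkyne.

Both reactions start from the same pyrone, `O=c1o[cH:8][cH:3][cH:7][c:5]1C(F)(F)F`, a ring with a carbonyl group beside the ring oxygen. A trifluoromethyl group stands on C5, and C8 is the ring carbon bonded to the ring oxygen. The second molecule on the left-hand side of the 2-pyridyl member is `[CH:2]#[C:1]c1ccccn1`; that of the trifluoromethyl member is `[CH:2]#[C:1]C(F)(F)F`. In each, C1 and C2 are the alkyne carbons, and C2 bears a hydrogen. The right-hand side of each member is a single bicyclic molecule with C5 and C8 as its bridgeheads: `O=C1O[C@@H]2C=C[C@@]1(C(F)(F)F)C(c1ccccn1)=C2` for the 2-pyridyl member, `O=C1O[C@@H]2C=C[C@@]1(C(F)(F)F)C(C(F)(F)F)=C2` for the trifluoromethyl member.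

Two bonds form in both reactions: C5-C1 and C8-C2 are new on the right-hand side, and no bond breaks. C1-C2 drops from a triple to a double bond. C5-C7 drops to a single bond and C3-C8 drops to a single bond, while C7-C3 rises to a double bond.

The changed group is the substituent on C1: a 2-pyridyl group, attached through the ring carbon beside the ring nitrogen, in the 2-pyridyl member, and a trifluoromethyl group in the trifluoromethyl member. On the left-hand side this group sits directly on an alkyne carbon whose bonds change. On the right-hand side it sits on the same atom, C1, now an alkene carbon bonded to the bridgehead C5.

What is compared throughout is the electronic reaction energy in the gas phase; reaction energies are ranked with their signs, the more negative being the lower, and not ranked at 1.0 kcal/mol or less apart; both reaction energies are defined alike: the difference between the separate, relaxed molecules of the two sides, with the left-hand side subtracted; the same structures, those optimised at B3LYP-D3(BJ)/def2-SVP, are used at both levels.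

At B3LYP-D3(BJ)/def2-SVP, -35.5 kcal/mol is computed as the reaction energy of the 2-pyridyl member, -39.7 kcal/mol as that of the trifluoromethyl member: a difference of 4.2 kcal/mol, and the trifluoromethyl member lies lower.

At ωB97M-V/def2-TZVP the 2-pyridyl member shows a reaction energy of -37.7 kcal/mol, the trifluoromethyl member one of -40.9 kcal/mol; the trifluoromethyl member's reaction energy is the lower of the two, by 3.2 kcal/mol.

The difference, the trifluoromethyl member's reaction energy less the 2-pyridyl member's, is what a formal exchange would cost or give: the trifluoromethyl member's reaction forwards together with the 2-pyridyl member's backwards.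

The step from B3LYP-D3(BJ)/def2-SVP to ωB97M-V/def2-TZVP changes the reaction energy of the 2-pyridyl member by -2.2 kcal/mol and that of the trifluoromethyl member by -1.2 kcal/mol; the difference was -4.2 kcal/mol and becomes -3.2 kcal/mol: a change of 1.0 kcal/mol.

In this class, where 550 pairs of 320 reactions are counted, signs aside, the median is 2.0 kcal/mol for a reaction energy's shift and 0.4 kcal/mol for a difference's change, and 0.9 kcal/mol bounds the change in eight pairs out of ten; a lower member is named at B3LYP-D3(BJ)/def2-SVP in 430 pairs; at ωB97M-V/def2-TZVP that member stays lower in 405, gives way in none, and the call is too close in 25; the pairs counted for the class include this pair.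

Given a further pair from this class, no correction is applied: the difference at B3LYP-D3(BJ)/def2-SVP is taken over at ωB97M-V/def2-TZVP, and eight times out of ten that misses by 0.9 kcal/mol or less; the lower member stays the lower in 405 of 430 pairs that can be ranked; one reaction energy alone shifts by 2.0 kcal/mol in the median, at least double the 0.4 kcal/mol of a difference; whether either level is right in itself, these counts do not say.

In this pair the difference changes by 1.0 kcal/mol, outside the rule's 0.9 kcal/mol; and the trifluoromethyl member keeps the lower reaction energy from B3LYP-D3(BJ)/def2-SVP to ωB97M-V/def2-TZVP.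

How often such an estimate holds was counted on some computed cases of the class; for further cases it may hold less often.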